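Given the reaction `CS(=O)(=O)[N:6]=[N+:4]=[N-:1].COCC[C:9]#[CH:3]>>COCC[c:9]1[n:6](S(C)(=O)=O)[n:4][n:1][cH:3]1`, how high is the barrier, how long are the forming bonds at the transition state, and where on the path does that state lie?

At first sight of the structures the forecaster reasoned that the sulfonyl group on N6 should pull electron density out of the azide and make it more reactive toward the alkyne than an ordinary alkyl azide. The step drawn here, read from left to right, is a 1,3-dipolar cycloaddition of an azide to an alkyne. Partner A is `CS(=O)(=O)[N:6]=[N+:4]=[N-:1]`, which bears N1, N4 and N6, and partner B is `[CH:3]#[C:9]CCOC`, which bears C3 and C9. N6 bears the sulfonyl group, N1 is the terminal nitrogen, and N4 stands between them. C9 carries the methoxyethyl chain and C3 carries the hydrogen of the terminal alkyne. The bonds N6-C9 and N1-C3 form in this step. The product holds a five-membered ring.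

The forecaster expected a barrier well below those of simple alkyl azides with alkylacetylenes, and it reasoned that the barrier should still stand clearly above any catalysed pathway. The forecaster reasoned that the sulfonyl group and the alkyl chain would press against each other at N6-C9. It also reasoned that C3 should be the more exposed and more nucleophilic end of the alkyne and that N1 should be the better electrophilic end of the azide. So the forecaster expected N1-C3 to be the shorter distance at the saddle point and N6-C9 the longer one. The forecaster argued that the strongly exothermic closure of the ring should pull the saddle point toward the reactants, but that the height of the barrier should keep it midway. The forecaster judged that the transition state would be central.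

The optimised saddle point carries a single imaginary frequency of 413i cm-1, and in the calculation the path has a single stage. How far apart are the reacting atoms there? For the bond at the sulfonyl-bearing nitrogen, the optimised structure has N6-C9 measuring 2.25 Å at the transition state, and the forecast of 2.35 Å for N6-C9 came out 0.10 Å too long, which counts as a hit. At the terminal nitrogen the computed geometry has N1-C3 measuring 2.10 Å; the forecast of 2.15 Å for N1-C3 came out 0.05 Å too long, which counts as a hit. The finished ring has N6-C9 measuring 1.38 Å at the product end of the path and N1-C3 measuring 1.37 Å.

Distances alone leave open how much bonding exists at the saddle point. Charges are IAO charges and bond orders are Wiberg bond orders in the IAO basis, at B3LYP-D3(BJ)/def2-SVP. The new contacts show a bond order of 0.24 for N6-C9 at the transition state and a bond order of 0.34 for N1-C3. Inside the partners the same structure has a bond order of 2.12 for N4-N1 and a bond order of 2.51 for C9-C3. Measured against the whole path, N6-C9 stands at 19% of its change in bond order, and N1-C3 stands at 26% of its change in bond order. On average the two forming bonds stand at 22% of their change in bond order, with a synchronicity of 0.86 at the transition state. The blind forecast that the transition state would be central does not hold: the saddle point is early.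

Charge also passes between the two molecules: partner A has taken up 0.10 e of charge at the transition state, and partner B has given up 0.10 e of charge at the transition state.

What does reaching this geometry cost in energy? Energies are given in electronic energy at ωB97M-V/def2-TZVP//B3LYP-D3(BJ)/def2-SVP in the gas phase and a barrier is counted from the separated molecules, unless something else is named. On the deformation of the two molecules, the electronic distortion energy of partner A at B3LYP-D3(BJ)/def2-SVP in the gas phase, 23.2 kcal/mol, is larger than that of partner B, 9.5 kcal/mol. Against this cost stands an electronic interaction energy of -23.0 kcal/mol between the two distorted partners at the transition state at B3LYP-D3(BJ)/def2-SVP in the gas phase. The whole step comes with a reaction energy that comes to -66.4 kcal/mol in electronic energy between the separate, relaxed molecules of the two sides at ωB97M-V/def2-TZVP//B3LYP-D3(BJ)/def2-SVP in the gas phase. The height of the climb remains. With the saddle point and the minima on both sides kept as optimised at B3LYP-D3(BJ)/def2-SVP, the barrier in electronic energy above the separated molecules in the gas phase comes to 9.8 kcal/mol at B3LYP-D3(BJ)/def2-SVP, 16.4 kcal/mol at B3LYP-D3(BJ)/def2-TZVP, 10.4 kcal/mol at PBE0-D3(BJ)/def2-SVP, 21.2 kcal/mol at ωB97X-D/def2-TZVP and 19.1 kcal/mol at ωB97M-V/def2-TZVP. The blind forecast of 22.0 kcal/mol for the barrier in electronic energy above the separated molecules at ωB97M-V/def2-TZVP//B3LYP-D3(BJ)/def2-SVP in the gas phase came out 2.9 kcal/mol too high.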